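Which bonds have to be made and broken in `C[C:10]([CH-:4][N+:7](CC#N)=[CH2:3])=[C:8](C)[CH3:5]>>C/[C:10](=[CH:4]/[N:7](CC#N)[CH3:3])[C:8](C)=[CH2:5]`? You make H5-C3 and you break H5-C5. The step drawn here, read from left to right, is a [1,6] shift of hydrogen from a methyl group, cis to the dipole on the far carbon of the vinyl group, to the methylene end of a vinyl azomethine ylide, giving an N-methyl-1-aminodiene.

Now take the reactant, `[CH2:3]=[N+:7]([CH-:4][C:10](C)=[C:8](C)[CH3:5])CC#N`. Where is the dipole? N7 carries the formal positive charge, and C4, bonded to it, carries the formal negative charge and one hydrogen. N7 holds a double bond to C3, the methylene end, and also bears a cyanomethyl group. From C4 you reach C10, which carries a methyl group and a double bond to C8. C8 carries a methyl group of its own and C5, the methyl group that holds H5. What happens to the bonds between these atoms? N7-C3 drops to a single bond and C10-C4 rises to a double bond. C8-C10 drops to a single bond and C5-C8 rises to a double bond. What is new in the product, `[CH2:5]=[C:8](C)/[C:10](C)=[CH:4]\[N:7]([CH3:3])CC#N`? C3 now bears three hydrogens, C5 bears two, and neither N7 nor C4 carries a formal charge.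

Measured from the reactant at its lowest located minimum, the two barriers share one level, B3LYP-D3(BJ)/def2-SVP in the gas phase, which also gave geometries and harmonic frequencies; in this class one molecule passes through the saddle point. A barrier with zero-point energy is the electronic barrier plus the change in the energy that vibrations retain at absolute zero. This step has an electronic barrier of 2.6 kcal/mol; with zero-point energy it stands at 1.2 kcal/mol: a correction of -1.4 kcal/mol. With 127 of the class's steps counted the median correction is -1.6 kcal/mol; four in five range from -2.1 kcal/mol to -1.2 kcal/mol; the step told here lies inside that range. To estimate a further step of this class, take 1.6 kcal/mol off its electronic barrier and expect to be within 0.5 kcal/mol, as for at least four in five counted steps. Tried on this step: 2.6 kcal/mol with 1.6 kcal/mol taken off comes to 1.0 kcal/mol; the calculation gives 1.2 kcal/mol: 0.2 kcal/mol off, inside the margin.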